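`FC(F)(F)c1ccc(/[CH:3]=[CH:6]/[CH2:1][SiH3:4])cc1>>FC(F)(F)c1ccc([C@@H:3]([CH:6]=[CH2:1])[SiH3:4])cc1`

`F/[CH:3]=[CH:6]/[CH2:1][SiH3:4]>>F[C@H:3]([CH:6]=[CH2:1])[SiH3:4]`

As drawn, from left to right, either reaction is a 1,3-silyl shift of an allylsilane.

The two structures differ at one position, the group on C3: a phenyl ring with a trifluoromethyl group para to the chain in the 4-(trifluoromethyl)phenyl member, and a fluorine atom in the fluoro member. The rest of the two reactants is the same. Each has a three-carbon chain C1, C6, C3, with a silyl group, Si4, on the methylene carbon C1 and a double bond between C6 and C3; C3 also bears one hydrogen. In both reactions silicon changes its carbon partner from one end of the chain to the other: the Si4-C1 bond breaks and the Si4-C3 bond forms. Within the chain, C1-C6 rises to a double bond and C6-C3 drops to a single bond. The varied group stands directly on C3, an atom that gains a bond, at the opposite end of the chain from C1, and it stays bonded there. Each product has a vinyl unit, C6 double-bonded to the methylene end C1, attached to C3. C3 then holds silicon, hydrogen, the vinyl unit and the varied group, four different substituents, and each product is drawn as a single enantiomer.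

Each structure is the one optimised at B3LYP-D3(BJ)/def2-SVP, whatever the level of its energy; a barrier means, for both members, the height above the reactant at its lowest located minimum; electronic energy and the gas phase hold for every barrier here; a gap is called only where it is larger than 1.0 kcal/mol. The 4-(trifluoromethyl)phenyl member's barrier stands at 49.7 kcal/mol and the fluoro member's at 56.5 kcal/mol at B3LYP/def2-SVP; between the two lies a gap of 6.8 kcal/mol, the 4-(trifluoromethyl)phenyl member being the lower. The 4-(trifluoromethyl)phenyl member comes to a barrier of 47.5 kcal/mol at B3LYP-D3(BJ)/def2-SVP, the fluoro member to one of 55.7 kcal/mol: the two lie 8.2 kcal/mol apart, and the 4-(trifluoromethyl)phenyl member has the lower barrier. The 4-(trifluoromethyl)phenyl member's barrier moves by -2.2 kcal/mol from B3LYP/def2-SVP to B3LYP-D3(BJ)/def2-SVP, the fluoro member's by -0.8 kcal/mol; the gap, the fluoro member's barrier less the 4-(trifluoromethyl)phenyl member's, goes from +6.8 kcal/mol to +8.2 kcal/mol: a move of 1.4 kcal/mol. Taking the counted pairs of the class together, 245 pairs of 186 reactions, a single barrier moves by a median of 2.0 kcal/mol, the gap of a pair by a median of 0.4 kcal/mol, signs left aside; eight of ten gaps keep within 0.8 kcal/mol; where the gap is called at B3LYP/def2-SVP, in 158 pairs, the order holds at B3LYP-D3(BJ)/def2-SVP in 145, turns in none and is too close to call in 13; the count holds this pair too. Where a further pair of the class comes in, carry the gap over from B3LYP/def2-SVP to B3LYP-D3(BJ)/def2-SVP unchanged and allow 0.8 kcal/mol, which covers eight cases of ten; a barrier by itself moves by 2.0 kcal/mol in the median, at least twice as far as a gap (0.4 kcal/mol); how true either level is lies outside these numbers. Here the gap moves by 1.4 kcal/mol and so lies beyond the 0.8 kcal/mol that eight of ten keep; and the order stands: the lower barrier is the 4-(trifluoromethyl)phenyl member's at B3LYP/def2-SVP and at B3LYP-D3(BJ)/def2-SVP.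

How often such an estimate holds was counted on some computed cases of the class; for further cases it may hold less often.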